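`C[C:8]([CH:6]=[CH2:7])=[CH2:3].N#C[C:5]#[CH:1]`

One spot changes from member to member in this series: C8, the inner diene carbon that carries the group. Eleven groups are tried there: methyl, propyl, trifluoromethyl, acetoxy, cyano, tert-butyl, chloro, trimethylsilyl, fluoro, phenyl and 4-methoxyphenyl. Every member takes one partner, the alkyne `C#CC#N`.

I start with the drawing, and the methyl member serves well for that: `C[C:8]([CH:6]=[CH2:7])=[CH2:3].N#C[C:5]#[CH:1]>>C[C:8]1=[CH:6][CH2:7][CH:1]=[C:5](C#N)[CH2:3]1`. The labels tell the job. C7, the open end of the diene next to C6, bonds to C1, the alkyne carbon that bears hydrogen. C3, the other open end, bonds to C5, the alkyne carbon that bears the cyano group. Two bonds form, C7-C1 and C3-C5, and no bond breaks as drawn. The reacting atoms make a ring of six atoms at the transition state, and each of the eleven members joins its ends in this one way. Inside the new ring, C6-C8 rises to a double bond, while C7-C6 drops to a single bond and C8-C3 drops to a single bond. C1-C5, a triple bond in the alkyne, ends up as a double bond in the ring.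

Now to where the group sits. C8 takes no new bond itself. It is bonded directly to C3, one of the two carbons where a new bond closes, and it stands two bonds from C7. In the drawn product the ring has six carbons, and C3 is the methylene between C5 and C8, which places the cyano group and the varied group on ring carbons two bonds apart.

Sorting the groups by the atom that touches C8 gives four sets. Seven reach C8 through carbon: the three alkyl groups methyl, propyl and tert-butyl, then trifluoromethyl, cyano, and the two aryl rings phenyl and 4-methoxyphenyl. Fluoro and chloro put a halogen straight on C8, acetoxy puts an oxygen there, and trimethylsilyl a silicon. Two of them as drawn are `C=CC(=C)C(C)(C)C`, the tert-butyl member, and `C=CC(=C)F`, the fluoro member.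

How high is the barrier for each group? The setting, unless another is named: electronic energy, ωB97M-V/def2-TZVP//B3LYP-D3(BJ)/def2-SVP, the gas phase, with a barrier measured from the separated molecules. Start with two of the alkyl groups: the barrier in electronic energy above the separated molecules at ωB97M-V/def2-TZVP//B3LYP-D3(BJ)/def2-SVP in the gas phase for the methyl member, 20.0 kcal/mol, is higher than that for the propyl member, 18.2 kcal/mol. For the third alkyl group, the lowest barrier in electronic energy above the separated molecules at ωB97M-V/def2-TZVP//B3LYP-D3(BJ)/def2-SVP in the gas phase in the series is 16.5 kcal/mol, for the tert-butyl member. The two aryl rings come next: the barrier in electronic energy above the separated molecules at ωB97M-V/def2-TZVP//B3LYP-D3(BJ)/def2-SVP in the gas phase for the phenyl member, 18.3 kcal/mol, and that for the 4-methoxyphenyl member, 17.6 kcal/mol, are about the same. Trifluoromethyl and acetoxy stand side by side here: the barrier in electronic energy above the separated molecules at ωB97M-V/def2-TZVP//B3LYP-D3(BJ)/def2-SVP in the gas phase for the trifluoromethyl member, 18.8 kcal/mol, and that for the acetoxy member, 18.6 kcal/mol, are about the same. Chloro and trimethylsilyl make the next pair: the barrier in electronic energy above the separated molecules at ωB97M-V/def2-TZVP//B3LYP-D3(BJ)/def2-SVP in the gas phase for the chloro member, 20.5 kcal/mol, is higher than that for the trimethylsilyl member, 17.7 kcal/mol. The cyano diene faces a barrier of 20.5 kcal/mol in electronic energy above the separated molecules at ωB97M-V/def2-TZVP//B3LYP-D3(BJ)/def2-SVP in the gas phase for the cyano member. The fluoro diene faces a barrier of 21.4 kcal/mol in electronic energy above the separated molecules at ωB97M-V/def2-TZVP//B3LYP-D3(BJ)/def2-SVP in the gas phase for the fluoro member. Across all eleven dienes the calculation spans a range of 4.9 kcal/mol between the lowest and the highest value of the barrier in electronic energy above the separated molecules at ωB97M-V/def2-TZVP//B3LYP-D3(BJ)/def2-SVP in the gas phase in the series.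

What does the saddle point look like for these dienes? Here by bond order is meant the Wiberg bond order in the IAO basis, at B3LYP-D3(BJ)/def2-SVP. The transition state is early in all eleven members, and on average the two forming bonds stand at 28% of their change in bond order at the transition state of the methyl member. Which of the two new bonds has come further? At the transition state of the methyl member, C3-C5 is less advanced than C7-C1: C3-C5 at the transition state of the methyl member, 2.51 Å, is longer than C7-C1, 2.13 Å. The two dienes drawn above give at the transition state of the tert-butyl member, C7-C1 is further along than C3-C5, and C7-C1 is further along than C3-C5 at the transition state of the fluoro member. The cyano diene reaches its saddle point with C7-C1 at 2.18 Å and C3-C5 at 2.46 Å at the transition state of the cyano member. How evenly do the two new bonds change? The methyl diene has a synchronicity of 0.72 at the transition state of the methyl member, and the cyano diene has a synchronicity of 0.80 at the transition state of the cyano member.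

Now the reaction energies. The methyl diene comes to a reaction energy of -69.0 kcal/mol in electronic energy between the separate, relaxed molecules of the two sides at ωB97M-V/def2-TZVP//B3LYP-D3(BJ)/def2-SVP in the gas phase for the methyl member, and the propyl diene to a reaction energy of -69.6 kcal/mol in electronic energy between the separate, relaxed molecules of the two sides at ωB97M-V/def2-TZVP//B3LYP-D3(BJ)/def2-SVP in the gas phase for the propyl member. The third alkyl group carries a reaction energy of -70.8 kcal/mol in electronic energy between the separate, relaxed molecules of the two sides at ωB97M-V/def2-TZVP//B3LYP-D3(BJ)/def2-SVP in the gas phase for the tert-butyl member. The aryl pair closes its rings with a reaction energy of -69.3 kcal/mol in electronic energy between the separate, relaxed molecules of the two sides at ωB97M-V/def2-TZVP//B3LYP-D3(BJ)/def2-SVP in the gas phase for the phenyl member and a reaction energy of -69.4 kcal/mol in electronic energy between the separate, relaxed molecules of the two sides at ωB97M-V/def2-TZVP//B3LYP-D3(BJ)/def2-SVP in the gas phase for the 4-methoxyphenyl member. The calculation next has a reaction energy of -70.3 kcal/mol in electronic energy between the separate, relaxed molecules of the two sides at ωB97M-V/def2-TZVP//B3LYP-D3(BJ)/def2-SVP in the gas phase for the trifluoromethyl member beside a reaction energy of -70.0 kcal/mol in electronic energy between the separate, relaxed molecules of the two sides at ωB97M-V/def2-TZVP//B3LYP-D3(BJ)/def2-SVP in the gas phase for the acetoxy member. The chloro diene comes in with a reaction energy of -68.7 kcal/mol in electronic energy between the separate, relaxed molecules of the two sides at ωB97M-V/def2-TZVP//B3LYP-D3(BJ)/def2-SVP in the gas phase for the chloro member. The trimethylsilyl diene has a reaction energy of -70.1 kcal/mol in electronic energy between the separate, relaxed molecules of the two sides at ωB97M-V/def2-TZVP//B3LYP-D3(BJ)/def2-SVP in the gas phase for the trimethylsilyl member. That leaves a reaction energy of -68.3 kcal/mol in electronic energy between the separate, relaxed molecules of the two sides at ωB97M-V/def2-TZVP//B3LYP-D3(BJ)/def2-SVP in the gas phase for the cyano member and a reaction energy of -67.7 kcal/mol in electronic energy between the separate, relaxed molecules of the two sides at ωB97M-V/def2-TZVP//B3LYP-D3(BJ)/def2-SVP in the gas phase for the fluoro member. Does the reaction energy go along with the barrier here? Among the eleven members, in every pair that differs in both, the lower barrier in electronic energy above the separated molecules at ωB97M-V/def2-TZVP//B3LYP-D3(BJ)/def2-SVP in the gas phase goes with the lower reaction energy between the separate, relaxed molecules of the two sides; in thirteen further pairs the barrier differs though the reaction energy does not.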